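A: Four bonds change in `C[C@@:8]1(C(F)F)[CH2:9][O:3][C:7]1=O>>C[C:8](C(F)F)=[C:7]=O.[CH2:9]=[O:3]`. C8-C9 breaks and O3-C7 breaks, C8-C7 rises to a double bond, and C9-O3 rises to a double bond.

B: What does the reactant look like?

A: The reactant `C[C@@:8]1(C(F)F)[CH2:9][O:3][C:7]1=O` is a four-membered ring with one ring oxygen and one carbonyl group. C8 holds a methyl group and a difluoromethyl group besides its two ring neighbours. C7 holds the carbonyl oxygen, and C9 is a methylene.

B: Then the two bonds that break are opposite edges of the ring?

A: Yes, C8-C9 and O3-C7 share no atom. The two remaining edges are C8-C7 and C9-O3. Cutting the two opposite edges leaves two fragments: the ketene `C[C:8](=[C:7]=O)C(F)F`, which holds C8 and C7, and the carbonyl compound `[CH2:9]=[O:3]`, which holds C9 and O3.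

A: The step drawn here, read from left to right, is a [2+2] cycloreversion of a beta-lactone to a ketene and a carbonyl compound.

B: Several things are open, then. How many stages does the path have? Where on it does the transition state lie, and how high does it stand? And do C8-C9 and O3-C7 change together or one after the other?

A: We can take the path from the reactant end. As a convention, energies are given in electronic energy at B3LYP-D3(BJ)/def2-SVP in the gas phase, unless something else is named, and a barrier is counted from the minimum at the reactant end of the path. Alongside the lengths, bond orders are Wiberg bond orders in the IAO basis.

B: Where do the ring atoms stand at the opening point we look at?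

A: In the ring, at 3% of the stretch of the path in which the bonds change the electronic energy at B3LYP-D3(BJ)/def2-SVP in the gas phase is 19.4 kcal/mol above the minimum at the reactant end of the path, with C8-C9 at 1.60 Å (bond order 0.93), O3-C7 at 1.38 Å (0.99).

B: Now the stages. Is there a stopover between the two ends?

A: The path has a single stage.

B: Where does the saddle point come?

A: The transition state comes at 68% of the stretch of the path in which the bonds change, and judged by how far the bond changes have come, the transition state is late.

B: How high is it?

A: The saddle point carries a barrier of 60.4 kcal/mol in electronic energy above the minimum at the reactant end of the path at B3LYP-D3(BJ)/def2-SVP in the gas phase. Beside it stands a barrier of 64.3 kcal/mol in electronic energy above the minimum at the reactant end of the path at ωB97M-V/def2-TZVP//B3LYP-D3(BJ)/def2-SVP in the gas phase.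

B: At that saddle point, does one of the two breaking bonds stand in front of the other?

A: At the transition state, C8-C9 and O3-C7 are about equally far along.

B: And where does each bond pass the middle of its change?

A: C8-C9 reaches half of its change at 58% of the stretch of the path in which the bonds change, and O3-C7 reaches half of its change at 58% of that stretch.

B: Past the saddle point, what is left of the two breaking bonds at the closing point we look at?

A: Across the two opposite edges of the old ring, at 98% of the stretch of the path in which the bonds change the electronic energy at B3LYP-D3(BJ)/def2-SVP in the gas phase is 48.2 kcal/mol above the minimum at the reactant end of the path, with C8-C9 at 2.53 Å (bond order 0.07), O3-C7 at 2.33 Å (0.05). The point at 98% of that stretch is not the path's end: its energy stands 17.0 kcal/mol above the minimum at the product end of the path. The calculation finds a 31.2 kcal/mol reaction energy in electronic energy between the minima at the two ends of the path at B3LYP-D3(BJ)/def2-SVP in the gas phase.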